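`C[S:8]C(F)(F)F.Fc1ccc([C:3](=[O:5])[O:6][OH:1])cc1`

Two groups sit on the sulfur S8 of the sulfide: a methyl group and a trifluoromethyl group, whose three fluorines stand on the carbon bonded directly to S8. The peracid carries a six-membered aromatic ring with a fluorine opposite the point where C3 is attached. C3 holds the doubly bonded O5 and a single bond to O6. O6 is bonded to O1, and O1 bears the hydrogen H1. Drawn in full, the step is `C[S:8]C(F)(F)F.Fc1ccc([C:3](=[O:5])[O:6][OH:1])cc1>>C[S@:8](C(F)(F)F)=[O:1].Fc1ccc([C:3]([OH:5])=[O:6])cc1`. As drawn, from left to right, this step is an oxidation of a sulfide or thiophene at sulfur by a peracid.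

O1 is the atom that changes partners. S8-O1 forms, a new bond to the sulfur. O1 gives up both bonds it holds in the peracid: O1-O6 breaks and O1-H1 breaks. H1 stays with the acid part of the molecule and passes across to the carbonyl oxygen, where H1-O5 forms. That makes two bonds formed and two broken in this one step. On the carbon C3, O6-C3 rises to a double bond and C3-O5 drops to a single bond. The ring, its fluorine, the methyl group and the trifluoromethyl group stand outside the list of changing bonds. What is new in the products is this: S8 bears O1 as a third substituent, drawn doubly bonded and with a defined configuration at sulfur, and C3 bears a carboxylic acid group, with O6 as its carbonyl oxygen and O5 carrying the former H1.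

Geometries from B3LYP-D3(BJ)/def2-SVP; on them electronic energies in the gas phase, barriers from the separated molecules. This step's barrier reads 15.3 kcal/mol at B3LYP/def2-SVP and 11.9 kcal/mol at B3LYP-D3(BJ)/def2-SVP, a move by -3.4 kcal/mol. Among the 56 steps of its class computed alike the median move is -3.8 kcal/mol; between -5.6 kcal/mol and -3.2 kcal/mol lie eight of ten: this step lies inside that span. What to allow for on a next step of this class computed alike: 1.8 kcal/mol around the barrier at B3LYP/def2-SVP with the class's median added, as in eight of ten or more of these steps. On this step itself 15.3 kcal/mol with the median added gives 11.5 kcal/mol, 0.4 kcal/mol from the 11.9 kcal/mol at B3LYP-D3(BJ)/def2-SVP: within that allowance.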